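Which molecules stand on the two sides of this step, and which bonds between its labelled atoms are new and which are gone? In `O=[C:2]1[CH2:9][C:6](c2ncco2)=[CH:4][CH2:1][O:8]1>>O=[C:2]=[O:8].c1coc([C:6](=[CH2:9])[CH:4]=[CH2:1])n1`, an oxazole ring sits on C6, joined through the carbon between its nitrogen and oxygen, and a carbonyl oxygen sits on C2, next to the ring oxygen O8. The step drawn here, read from left to right, is a retro-hetero-Diels-Alder loss of carbon dioxide from a 3,6-dihydro-2-pyranone to a diene. The reactant is a six-membered lactone whose ring runs C2, C9, C6, C4, C1, O8. C9 and C1 are methylene carbons, C4 bears one hydrogen, and C6 and C4 share the one carbon-carbon double bond of the ring. The product side holds two molecules. One is carbon dioxide, built from C2, its carbonyl oxygen and O8. The other is the diene, with C9 and C1 as its two methylene ends and the oxazole ring on C6. C9-C2 breaks, and C1-O8 breaks. O8-C2 rises to a double bond, C9-C6 rises to a double bond, and C4-C1 rises to a double bond. C6-C4 drops to a single bond. Each new double bond stands between atoms already bonded in the reactant. The comparison is of electronic energies in the gas phase; reaction energies are differences between the separate, relaxed molecules of the two sides; the two levels differ in how the energy is computed, not in the structures: the geometries are those of B3LYP-D3(BJ)/def2-SVP. At B3LYP-D3(BJ)/def2-SVP this step's reaction energy is 4.7 kcal/mol; at B3LYP-D3(BJ)/def2-TZVP it is -1.0 kcal/mol, a shift of -5.7 kcal/mol; the reaction energy's sign turns between the two levels. Over 492 counted steps of this class, the shift has a median of -6.4 kcal/mol, eight of ten from -7.1 kcal/mol to -5.9 kcal/mol; among those counted, this step lies over that span. As to a further step of the class, take 6.4 kcal/mol off its reaction energy at B3LYP-D3(BJ)/def2-SVP to estimate the one at B3LYP-D3(BJ)/def2-TZVP, with a margin of 0.7 kcal/mol (how far that span reaches from its median); what the margin covers is the shift's spread among the counted steps, not the error of either level. This step by the rule: 4.7 kcal/mol less 6.4 kcal/mol comes to -1.7 kcal/mol, where B3LYP-D3(BJ)/def2-TZVP gives -1.0 kcal/mol, 0.7 kcal/mol away, inside the margin; since the margin is the span's longer side, a step beyond the end nearer the median can still lie inside it. On the same geometries ωB97M-V/def2-TZVP gives this step a reaction energy of +4.3 kcal/mol. Whether the step is uphill or downhill therefore depends on the level.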